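`FC(F)(F)OC[C@@:7]1([Cl:9])[N:3]=[N:1]1`

I start with what both reactions share. Each reactant has a three-membered ring of one carbon and two nitrogens, with a double bond between the nitrogens. The ring atoms are C7, N3 and N1, and Cl9 sits on C7. I write one reaction down: `FC(F)(F)OC[C@@:7]1([Cl:9])[N:3]=[N:1]1>>FC(F)(F)OC[C:7][Cl:9].[N:3]#[N:1]`. C7-N3 breaks and C7-N1 breaks. Dinitrogen leaves as `N#N`. The ring carbon stays with its chlorine and its chain as `FC(F)(F)OC[C]Cl`.

Now the change. In both reactants C7 carries a methylene carbon. On that methylene stands the trifluoromethoxy group in one member and the propyl group in the other, whose reactant is `CCCC[C:7]1([Cl:9])[N:3]=[N:1]1`. The change stands on no reacting atom. It stands one carbon away from C7.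

What does that do to the barrier? What happens at the two ring bonds? Where does each step end? I need an energy scale. Energies are given in electronic energy at ωB97M-V/def2-TZVP//B3LYP-D3(BJ)/def2-SVP in the gas phase, unless something else is named, and a barrier is counted from the reactant at its lowest located minimum. Now the swap of the group. Going from the trifluoromethoxy member to the propyl member raises the barrier in electronic energy above the reactant at its lowest located minimum at ωB97M-V/def2-TZVP//B3LYP-D3(BJ)/def2-SVP in the gas phase by 3.9 kcal/mol, from 31.4 kcal/mol to 35.3 kcal/mol.

I move on to the saddle points. The charges are IAO charges and the bond orders are of Wiberg's kind, in the IAO basis, at B3LYP-D3(BJ)/def2-SVP. The transition state is central in both members.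

Both breaking bonds end at C7. I take the trifluoromethoxy member first. Here C7-N1 at the transition state of the trifluoromethoxy member, 1.76 Å, is shorter than C7-N3, 2.06 Å. Now the propyl member: C7-N3 at the transition state of the propyl member, 1.76 Å, is shorter than C7-N1, 2.07 Å.

I set each bond across the pair. For the bond to N1, C7-N1 at the transition state of the trifluoromethoxy member, 1.76 Å, is shorter than that bond at the transition state of the propyl member, 2.07 Å. For the bond to N3, C7-N3 at the transition state of the propyl member, 1.76 Å, is shorter than that bond at the transition state of the trifluoromethoxy member, 2.06 Å.

Next come the atoms, beginning with the nitrogens. The charge on N3 at the transition state of the trifluoromethoxy member, -0.03 e, is more negative than that at the transition state of the propyl member, 0.01 e. Then the other nitrogen: the charge on N1 at the transition state of the propyl member, -0.07 e, is more negative than that at the transition state of the trifluoromethoxy member, 0.02 e. At the ring carbon I find -0.07 e on C7 at the transition state of the trifluoromethoxy member and -0.05 e on C7 at the transition state of the propyl member.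

Where does each step end, with the ring gone and dinitrogen free? The reaction energy in electronic energy between the separate, relaxed molecules of the two sides at ωB97M-V/def2-TZVP//B3LYP-D3(BJ)/def2-SVP in the gas phase for the propyl member, 9.2 kcal/mol, is higher than that for the trifluoromethoxy member, 5.5 kcal/mol.

Does the C7-N1 distance at the transition state go along with the barrier here?

In this pair the lower barrier in electronic energy above the reactant at its lowest located minimum at ωB97M-V/def2-TZVP//B3LYP-D3(BJ)/def2-SVP in the gas phase goes with the shorter C7-N1 distance at the transition state.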